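What was the forecaster's first thought on seeing `C/[N+:5]([CH2-:4])=[CH:9]/c1ccccc1.FC(F)[C:6]#[CH:3]>>C[N:5]1[CH2:4][CH:3]=[C:6](C(F)F)[C@@H:9]1c1ccccc1`?

The step drawn here, read from left to right, is a 1,3-dipolar cycloaddition of an azomethine ylide to an alkyne. Partner A is `[CH2-:4]/[N+:5](C)=[CH:9]\c1ccccc1`, which bears C4, N5 and C9, and partner B is `[CH:3]#[C:6]C(F)F`, which bears C3 and C6. The forecaster thought of partner A as a strongly nucleophilic dipole. It thought of partner B as a modest electrophile. The forecaster reasoned that the difluoromethyl group on C6 would withdraw electron density inductively.

Which end of partner A should meet which end of partner B? As drawn, N5 carries the positive charge and is joined to both C4 and C9. C4 is a methylene end with the negative charge, and C9 bears the phenyl group. C6 bears the difluoromethyl group, and C3 is the terminal carbon of the triple bond. C9-C6 and C4-C3 form, and a five-membered ring closes. The forecaster reasoned that the highest occupied orbital of partner A would be polarized toward C4. It reasoned that the phenyl group on C9 would delocalize charge away from that carbon. The forecaster judged that C3 would be the more electron-poor and more accessible end of the alkyne. The forecaster concluded that C4 and C3 would be the best donor-acceptor match. It concluded that C4-C3 should be the shorter forming bond at the transition state, and that C9-C6 should stay the longer one.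

Where on the path should the saddle point lie, and how high? The forecaster argued that a nonstabilized dipole and a strongly exothermic reaction should place the transition state early. The forecaster judged the barrier above the separated molecules from a mildly activated alkyne and a phenyl-conjugated ylide that should still be reactive.

What does the calculation find at the saddle point itself? The path runs in one stage, and the saddle point carries a single imaginary frequency of 269i cm-1. The optimised structure has C9-C6 measuring 2.61 Å at the transition state. The forecast of 2.45 Å for C9-C6 proved 0.16 Å too short. The other forming bond comes in as C4-C3 measuring 2.42 Å. The forecast of 2.25 Å for C4-C3 proved 0.17 Å too short. For scale, the product carries C9-C6 measuring 1.52 Å at the product end of the path and C4-C3 measuring 1.50 Å. In the motion across the saddle point, of the stretching of the two forming bonds in the imaginary mode, C4-C3 makes up 72%.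

How high does that saddle point stand? For the energies, unless the sentence names something else, read every energy as electronic energy at ωB97M-V/def2-TZVP on geometries from B3LYP-D3(BJ)/def2-SVP in the gas phase and every barrier as measured from the separated molecules. The whole step comes out with a reaction energy of -92.4 kcal/mol in electronic energy between the separate, relaxed molecules of the two sides at ωB97M-V/def2-TZVP//B3LYP-D3(BJ)/def2-SVP in the gas phase. Two figures describe the height of the saddle point. The calculation puts the first at a barrier of 3.7 kcal/mol in electronic energy above the complex of the two partners at ωB97M-V/def2-TZVP//B3LYP-D3(BJ)/def2-SVP in the gas phase. The second is a barrier of -3.7 kcal/mol in electronic energy above the separated molecules at ωB97M-V/def2-TZVP//B3LYP-D3(BJ)/def2-SVP in the gas phase. The blind forecast of 9.0 kcal/mol for the barrier in electronic energy above the separated molecules at ωB97M-V/def2-TZVP//B3LYP-D3(BJ)/def2-SVP in the gas phase proved 12.7 kcal/mol too high. The minus sign means that the saddle point lies below the separated molecules, which first bind to a complex 7.4 kcal/mol below them.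

What does reaching the saddle point cost each partner, and what comes back? The electronic distortion energy of partner B at B3LYP-D3(BJ)/def2-SVP in the gas phase, 6.2 kcal/mol, is larger than that of partner A, 4.8 kcal/mol. Set against these costs comes an electronic interaction energy of -17.6 kcal/mol between the two distorted partners at the transition state at B3LYP-D3(BJ)/def2-SVP in the gas phase.

Which pair of orbitals stands nearer in energy? The gap from the HOMO of partner A to the LUMO of partner B at B3LYP-D3(BJ)/def2-SVP, 4.2 eV, is smaller than the gap from the HOMO of partner B to the LUMO of partner A at B3LYP-D3(BJ)/def2-SVP, 7.5 eV. The two orbitals of the first gap are the HOMO of partner A at -4.4 eV at B3LYP-D3(BJ)/def2-SVP and the LUMO of partner B at -0.1 eV at B3LYP-D3(BJ)/def2-SVP.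

The last question concerns the bonds themselves. Charges are IAO charges and bond orders are Wiberg bond orders in the IAO basis, at B3LYP-D3(BJ)/def2-SVP. The calculation shows the new bonds as C9-C6 with a bond order of 0.15 at the transition state and C4-C3 with a bond order of 0.23. The bonds of the two partners stand as C9-N5 with a bond order of 1.31, C4-N5 with a bond order of 1.34 and C6-C3 with a bond order of 2.63. How far have the new bonds come? C9-C6 has made 14% of its change in bond order, and C4-C3 has made 20% of its change in bond order. On average the two forming bonds stand at 17% of their change in bond order, with a synchronicity of 0.82 at the transition state. The blind forecast that the transition state would be early holds: the saddle point is early.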